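The forecaster saw the drawn structures and the bonds that change, and it saw no number from the calculation.

The reaction as drawn is `c1(C(F)(F)F)cccc(Oc2cn[c:1](nc2)[O-:2])c1.Fc1ccc([CH2:5][Br:8])cc1>>c1cc(cc(c1)C(F)(F)F)Oc1cn[c:1]([O:2][CH2:5]c2ccc(F)cc2)nc1.[Br-:8]`.

The change drawn is a substitution of halide by an aryloxide.

In the substrate, O2 is the oxygen on C1 of the ring and bears the formal negative charge. In the fluorobenzyl bromide, C5 is the methylene carbon between the ring that carries fluorine and Br8. O2-C5 forms and C5-Br8 breaks. Bromide is the other product.

What barrier should such a step have? The forecaster reasoned that the charge on O2 was spread into the two ring nitrogens beside C1. It argued that the aryloxy substituent with its trifluoromethyl-bearing ring pulled further charge away. O2 should therefore be a weak nucleophile for an oxyanion, and that should raise the barrier. The forecaster judged that the benzylic carbon was a good electrophile and that bromide was an excellent leaving group. Both should work against that rise.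

What should the two bonds look like at the transition state? The forecaster expected the step to release energy because the carbon-oxygen bond formed was stronger than the carbon-bromine bond lost. It concluded that C5-Br8 should be clearly stretched from its length in the reactant and that O2-C5 should stand well above its length in the product.

Now the calculation. Energies and geometries rest on the neural network potential OrbMol v2. Counting starts at the complex of both partners, with gas-phase electronic energy, unless noted.

How high does the barrier lie? The step has a barrier that comes to 14.1 kcal/mol. The blind forecast of 13.0 kcal/mol for the barrier was 1.1 kcal/mol too low. The path started from one starting conformer.

Where does charge go between the partners? GFN2-xTB supplied both the charges and the Wiberg bond orders. The substrate has given up charge at the transition state, and the fluorobenzyl bromide has taken up charge at the saddle point.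

How far have the bonds changed at the saddle point? The calculation gives an O2-C5 bond order of 0.27 at the transition state, a C5-Br8 bond order of 0.51 and an O2-C1 bond order of 1.44.

What are the lengths of the new bond? The product has O2-C5 measuring 1.45 Å at the path's product end. The computed saddle point has an O2-C5 distance of 2.07 Å in the transition structure. The guess of 2.03 Å for O2-C5 proved 0.04 Å too short.

And the bond to bromine? The reactant has C5-Br8 of length 1.98 Å in the path's first minimum. The saddle point shows C5-Br8 of length 2.47 Å in the transition structure. The guess of 2.40 Å for C5-Br8 ended up 0.07 Å too short. The potential mimics ωB97M-V/def2-TZVPD.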